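Start with the drawing and with what sits on the reacting atoms: `C[N+:7](=[CH2:3])[N-:9]C(=O)C(F)(F)F.C[C:1]#[C:6]C(F)(F)F>>C[N:7]1[CH2:3][C:6](C(F)(F)F)=[C:1](C)[N:9]1C(=O)C(F)(F)F`. The step drawn here, read from left to right, is a 1,3-dipolar cycloaddition of an azomethine imine to an alkyne. In `[CH2:3]=[N+:7](C)[N-:9]C(=O)C(F)(F)F` the methylene end C3 carries two hydrogens and is doubly bonded to N7. N7 bears a methyl group and the formal positive charge. Its neighbour N9 bears the formal negative charge and a trifluoroacetyl group: a carbonyl carbon stands right beside N9, with a trifluoromethyl group on it. In `C[C:1]#[C:6]C(F)(F)F` the two ends of the triple bond C6-C1 differ: C1 bears a methyl group and C6 a trifluoromethyl group, and neither carbon has a hydrogen. The drawing pairs the ends one way. The new bond C3-C6 joins the methylene carbon to the carbon that bears the trifluoromethyl group. The new bond N9-C1 joins the acylated nitrogen to the carbon that bears the methyl group. C3-N7 drops to a single bond. C6-C1, triple on the left of the arrow, stands as a double bond in `C[C:1]1=[C:6](C(F)(F)F)[CH2:3][N:7](C)[N:9]1C(=O)C(F)(F)F`. That product is a five-membered ring of N7, C3, C6, C1 and N9, and it carries no formal charge on either nitrogen. Nothing was optimised in a solvent model: the gas-phase geometries are kept, and the energy in such a model is computed on them as they are; barriers are heights above the separated molecules; barriers are told in electronic energy, at B3LYP-D3(BJ)/def2-SVP. For this step a barrier of 6.1 kcal/mol in the gas phase stands beside one of 9.8 kcal/mol in a conductor-like polarizable continuum model of acetonitrile, and the shift is +3.7 kcal/mol. With 392 steps of this class counted, the median of the shifts is +3.7 kcal/mol, and +1.8 kcal/mol to +6.0 kcal/mol is the span of eight in ten; this step is one of the counted; it lies within that span. Turning to a further step of this class, the estimate of the barrier in the conductor-like model of acetonitrile is the value in the gas phase plus 3.7 kcal/mol; the margin on that is 2.3 kcal/mol, the farthest that the span runs from its median; no error of a continuum model is in that margin, only the spread of the shift; at 2.3 kcal/mol the margin is over half of the median's 3.7 kcal/mol: the rule says which way the barrier shifts rather than how far. Put to this step, the rule gives 6.1 kcal/mol plus 3.7 kcal/mol, or 9.8 kcal/mol: to the tenth the barrier computed in the conductor-like model of acetonitrile; without the 3.7 kcal/mol of the rule the gap is 3.7 kcal/mol.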